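I start with what is drawn. The first partner is `Clc1ccc([CH:8]=[N+:1]=[N-:6])cc1`. C8 carries one hydrogen and a chlorophenyl ring. It is double-bonded to N1, and N1 is bonded in turn to the terminal N6. N1 bears the formal plus charge and N6 the formal minus charge. The second partner is `C[C:2]#[C:9]c1ccco1`. C2 and C9 are joined by a triple bond. C2 bears a methyl group. C9 bears a furyl ring, attached through the ring carbon next to the oxygen.

So each partner offers two ends: C8 and N6 on one side, C2 and C9 on the other. I count two ways to pair them.

Path 2 is `Clc1ccc([CH:8]=[N+:1]=[N-:6])cc1.C[C:2]#[C:9]c1ccco1>>C[C:2]1=[C:9](c2ccco2)[C@@H:8](c2ccc(Cl)cc2)[N:1]=[N:6]1`. Here C8-C9 forms and N6-C2 forms. Path 1 is `Clc1ccc([CH:8]=[N+:1]=[N-:6])cc1.C[C:2]#[C:9]c1ccco1>>C[C:2]1=[C:9](c2ccco2)[N:6]=[N:1][C@@H:8]1c1ccc(Cl)cc1`. Here C8-C2 forms and N6-C9 forms. Both close a five-membered ring of C2, C9, C8, N1 and N6. On both, C8-N1 drops to a single bond and C2-C9 drops to a double bond.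

Now I compare the products. In `C[C:2]1=[C:9](c2ccco2)[C@@H:8](c2ccc(Cl)cc2)[N:1]=[N:6]1`, C8 with its chlorophenyl ring is bonded to C9 with its furyl ring, and N6 is bonded to the methyl-bearing C2. In `C[C:2]1=[C:9](c2ccco2)[N:6]=[N:1][C@@H:8]1c1ccc(Cl)cc1`, C8 is bonded to the methyl-bearing C2, and N6 is bonded to the furyl-bearing C9. The fork is one question: which end of the triple bond does C8 bond to?

Before any number, I set out how a forecaster reasoned from these structures. The forecaster reasoned that the diazo compound would attack through C8 as a nucleophilic dipole. The forecaster reasoned that conjugation with the furyl ring would polarize the triple bond and make C2 the site for that attack. The forecaster thought that C9 would pass developing negative character into the furan ring. The forecaster argued that forming C8-C2 would place the chlorophenyl ring beside a small methyl group, and that path 2 would put two rings on adjacent positions. The forecaster judged that the electronic and the spatial arguments would point the same way. The forecaster expected that path 1 would have the lower barrier, and that the gap would be clear.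

Unless the sentence names something else, read every energy as electronic energy at ωB97M-V/def2-TZVP on geometries from B3LYP-D3(BJ)/def2-SVP in the gas phase and every barrier as measured from the separated molecules. Concerning the two barriers, the blind forecast that path 1 would have the lower barrier does not hold: the barrier in electronic energy above the separated molecules at ωB97M-V/def2-TZVP//B3LYP-D3(BJ)/def2-SVP in the gas phase on path 1, 17.4 kcal/mol, is higher than that on path 2, 15.0 kcal/mol. The blind forecast of 3.0 kcal/mol for the gap by which path 1 would lie below the other, both barriers taken in electronic energy above the separated molecules at ωB97M-V/def2-TZVP//B3LYP-D3(BJ)/def2-SVP in the gas phase, came out 5.4 kcal/mol too large.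

Now the two barriers stand side by side, and I commit to them. The barrier in electronic energy above the separated molecules at ωB97M-V/def2-TZVP//B3LYP-D3(BJ)/def2-SVP in the gas phase of path 2 lies 2.4 kcal/mol below that of path 1. Path 2 is favoured over path 1, of the paths computed.

What about the product side of each path? The reaction energy in electronic energy between the separate, relaxed molecules of the two sides at ωB97M-V/def2-TZVP//B3LYP-D3(BJ)/def2-SVP in the gas phase on path 1, -54.5 kcal/mol, is higher than that on path 2, -55.7 kcal/mol.

Next I go to the saddle points. On each path C8, N1, N6 and the two carbons of the triple bond make up a ring of five atoms. I need one convention before I compare these two rings. By bond order is meant the Wiberg bond order in the IAO basis, by charge the IAO charge, at B3LYP-D3(BJ)/def2-SVP. The transition state is early in both paths. The two paths are about the same in the mean share of their change in bond order that the two forming bonds have made and the charge on C8, all at the transition state.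

I ask what differs, then. I begin with the timing of the two forming bonds on each path: the synchronicity at the transition state of path 1, 0.87, is smaller than that at the transition state of path 2, 0.95. Then I turn to the terminal nitrogen. N6 bonds to C2 on path 2 and to C9 on path 1. The charge on N6 at the transition state of path 1, -0.06 e, is more positive than that at the transition state of path 2, -0.10 e.

One check remains on the barriers. The barrier in electronic energy above the separated molecules at B3LYP-D3(BJ)/def2-SVP in the gas phase on path 2, 11.6 kcal/mol, is lower than that on path 1, 14.2 kcal/mol.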